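Which bonds have to be made and broken in `c1cc([C:2](/[CH:6]=[CH:9]/COC[CH:7]=[CH2:1])=[CH2:5])ccn1>>c1cc([C:2]2=[CH:6][C@@H:9]3COC[C@H:7]3[CH2:1][CH2:5]2)ccn1`? I count two new ones, C9-C7 and C5-C1. No sigma bond has to break outright. I go through the drawing. C9 and C7 are linked through a chain of methylene, oxygen and methylene, so C9-C7 closes a five-membered ring. C5-C1 closes a six-membered ring of C2, C6, C9, C7, C1 and C5. In the drawn product, C6-C2 rises to a double bond. C9-C6, C2-C5 and C7-C1 each drop to a single bond. The pyridine ring on C2 comes through as drawn.

As drawn, from left to right, this step is an intramolecular Diels-Alder reaction.

I need a structure for the saddle point now. The saddle point and the minima on both sides were optimised at B3LYP-D3(BJ)/def2-SVP, in gas phase. At the saddle point the ring fusion is trans. Every other level is a single point on those structures. So I have three questions. How high is the barrier at the level of the optimisation? What does each of the other levels give for it? What do they give for the reaction energy?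

Barriers are counted from the reactant at its lowest located minimum; unless something else is named they are given in electronic energy, in the gas phase, at B3LYP-D3(BJ)/def2-SVP. I begin with the level that found the structures, where the calculation gives a barrier in electronic energy above the reactant at its lowest located minimum at B3LYP-D3(BJ)/def2-SVP in the gas phase that comes to 20.6 kcal/mol. Next in line stands a barrier in electronic energy above the reactant at its lowest located minimum at B3LYP-D3(BJ)/def2-TZVP//B3LYP-D3(BJ)/def2-SVP in the gas phase that comes to 22.4 kcal/mol. I take another pairing of names now, and on those geometries I find a barrier in electronic energy above the reactant at its lowest located minimum at B3LYP/6-31G(d)//B3LYP-D3(BJ)/def2-SVP in the gas phase that comes to 25.4 kcal/mol. The remaining level brings a barrier in electronic energy above the reactant at its lowest located minimum at ωB97X-D/def2-SVP//B3LYP-D3(BJ)/def2-SVP in the gas phase that comes to 24.7 kcal/mol.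

Now the two ends of the step. I keep the same order of levels, and the opening entry is a reaction energy in electronic energy between the separate, relaxed molecules of the two sides at B3LYP-D3(BJ)/def2-SVP in the gas phase that comes to -35.2 kcal/mol. Behind it I write down a reaction energy in electronic energy between the separate, relaxed molecules of the two sides at B3LYP-D3(BJ)/def2-TZVP//B3LYP-D3(BJ)/def2-SVP in the gas phase that comes to -29.4 kcal/mol. Then comes a reaction energy in electronic energy between the separate, relaxed molecules of the two sides at B3LYP/6-31G(d)//B3LYP-D3(BJ)/def2-SVP in the gas phase that comes to -31.9 kcal/mol. The list closes with a reaction energy in electronic energy between the separate, relaxed molecules of the two sides at ωB97X-D/def2-SVP//B3LYP-D3(BJ)/def2-SVP in the gas phase that comes to -42.9 kcal/mol.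

I return to the barrier and take each gap by itself. Set against B3LYP-D3(BJ)/def2-SVP, B3LYP-D3(BJ)/def2-TZVP//B3LYP-D3(BJ)/def2-SVP raises the barrier, counted from the reactant at its lowest located minimum, by 1.8 kcal/mol, both in electronic energy in the gas phase. For the next pair, set against B3LYP-D3(BJ)/def2-SVP, B3LYP/6-31G(d)//B3LYP-D3(BJ)/def2-SVP raises the barrier, counted from the reactant at its lowest located minimum, by 4.8 kcal/mol, both in electronic energy in the gas phase. And for the remaining pair, set against B3LYP-D3(BJ)/def2-SVP, ωB97X-D/def2-SVP//B3LYP-D3(BJ)/def2-SVP raises the barrier, counted from the reactant at its lowest located minimum, by 4.1 kcal/mol, both in electronic energy in the gas phase.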